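Student: When someone quotes "the barrier" of this ring closure, which number do they mean?

Tutor: Start with the bonds to be made and broken in `C/[CH:3]=[CH:2]/[CH-:5][N+:4]#[C:7]CC#N>>C[C@@H:3]1[CH:2]=[CH:5][N:4]=[C:7]1CC#N`. C7-C3 forms, and no bond breaks. C2-C3 drops to a single bond, N4-C7 drops from a triple to a double bond, and C5-C2 rises to a double bond. The product `C[C@@H:3]1[CH:2]=[CH:5][N:4]=[C:7]1CC#N` carries a five-membered ring with one nitrogen in it, a methyl group on C3 and a side chain with a cyano group on C7.

The step drawn here, read from left to right, is a 1,5-electrocyclisation of a C-vinyl nitrile ylide.

Several things are open. How high does the saddle point stand above the reactant? How far does that number move with the kind of energy? How far does it move on the same geometries at other levels, or in a continuum solvent? And where does the step end?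

Take the height first. The setting, unless another is named: electronic energy, ωB97M-V/def2-TZVP//B3LYP-D3(BJ)/def2-SVP, the gas phase, with a barrier measured from the reactant at its lowest located minimum. The closure faces an 11.7 kcal/mol barrier in electronic energy above the reactant at its lowest located minimum at ωB97M-V/def2-TZVP//B3LYP-D3(BJ)/def2-SVP in the gas phase.

Now keep the structures and change the kind of energy alone. Zero-point energy comes first, with an 11.5 kcal/mol barrier in electronic energy with zero-point energy above the reactant at its lowest located minimum at ωB97M-V/def2-TZVP//B3LYP-D3(BJ)/def2-SVP in the gas phase. Enthalpy is next, at a 10.8 kcal/mol barrier in enthalpy above the reactant at its lowest located minimum at ωB97M-V/def2-TZVP//B3LYP-D3(BJ)/def2-SVP in the gas phase.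

The height that enters a rate constant is the gap between the saddle point and the start, with the thermal terms of both counted at a set temperature. The calculation then places the step at a 12.4 kcal/mol barrier in free energy (harmonic, 1 atm) above the reactant at its lowest located minimum at ωB97M-V/def2-TZVP//B3LYP-D3(BJ)/def2-SVP in the gas phase. The barrier, counted from the reactant at its lowest located minimum, moves by 0.7 kcal/mol when free energy (harmonic, 1 atm) takes the place of electronic energy at B3LYP-D3(BJ)/def2-SVP in the gas phase: the two values count as about the same.

The treatment of the low modes is the next choice, and it brings a 12.3 kcal/mol barrier in free energy (low modes after Grimme, 1 atm) above the reactant at its lowest located minimum at ωB97M-V/def2-TZVP//B3LYP-D3(BJ)/def2-SVP in the gas phase. The standard state is the last choice, with a 12.4 kcal/mol barrier in free energy (harmonic, 1 M) above the reactant at its lowest located minimum at ωB97M-V/def2-TZVP//B3LYP-D3(BJ)/def2-SVP in the gas phase and a 12.3 kcal/mol barrier in free energy (low modes after Grimme, 1 M) above the reactant at its lowest located minimum at ωB97M-V/def2-TZVP//B3LYP-D3(BJ)/def2-SVP in the gas phase.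

Now hold the geometries and change the level. With the saddle point and the minima on both sides kept as optimised at B3LYP-D3(BJ)/def2-SVP, the barrier in electronic energy above the reactant at its lowest located minimum in the gas phase comes to 14.4 kcal/mol at B3LYP-D3(BJ)/def2-SVP, 15.2 kcal/mol at B3LYP/6-31G(d), 14.1 kcal/mol at M06-2X/6-311+G(d,p), 13.6 kcal/mol at ωB97X-D/def2-TZVP and 11.7 kcal/mol at ωB97M-V/def2-TZVP. Three of these can be set one by one beside the level that made the geometries. First, set against B3LYP-D3(BJ)/def2-SVP, B3LYP/6-31G(d)//B3LYP-D3(BJ)/def2-SVP moves the barrier, counted from the reactant at its lowest located minimum, by 0.8 kcal/mol: the two values count as about the same; both barriers are in electronic energy in the gas phase. Next, set against B3LYP-D3(BJ)/def2-SVP, M06-2X/6-311+G(d,p)//B3LYP-D3(BJ)/def2-SVP moves the barrier, counted from the reactant at its lowest located minimum, by 0.3 kcal/mol: the two values count as about the same; both barriers are in electronic energy in the gas phase. Then, set against B3LYP-D3(BJ)/def2-SVP, ωB97X-D/def2-TZVP//B3LYP-D3(BJ)/def2-SVP moves the barrier, counted from the reactant at its lowest located minimum, by 0.8 kcal/mol: the two values count as about the same; both barriers are in electronic energy in the gas phase.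

The medium comes last, with two continuum models for each of two solvents. For acetonitrile, going from the gas phase to a conductor-like polarizable continuum model of acetonitrile at B3LYP-D3(BJ)/def2-SVP, in electronic energy, moves the barrier, counted from the reactant at its lowest located minimum, by 0.3 kcal/mol: the two values count as about the same. The second model of that solvent is a separate entry: going from the gas phase to the SMD (solvation model based on density) continuum model of acetonitrile at B3LYP-D3(BJ)/def2-SVP, in electronic energy, moves the barrier, counted from the reactant at its lowest located minimum, by 0.1 kcal/mol: the two values count as about the same. For toluene, going from the gas phase to a conductor-like polarizable continuum model of toluene at B3LYP-D3(BJ)/def2-SVP, in electronic energy, moves the barrier, counted from the reactant at its lowest located minimum, by 0.2 kcal/mol: the two values count as about the same. The second model of toluene completes the set: going from the gas phase to the SMD (solvation model based on density) continuum model of toluene at B3LYP-D3(BJ)/def2-SVP, in electronic energy, moves the barrier, counted from the reactant at its lowest located minimum, by 0.6 kcal/mol: the two values count as about the same.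

That leaves the end of the step. The closure ends with a reaction energy that comes to -48.4 kcal/mol in electronic energy between the minima at the two ends of the path at ωB97M-V/def2-TZVP//B3LYP-D3(BJ)/def2-SVP in the gas phase. The same path shows a reaction energy that comes to -39.3 kcal/mol in electronic energy between the minima at the two ends of the path at B3LYP-D3(BJ)/def2-SVP in the gas phase.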